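The question is which bonds have to be made and broken in `C[N+:4]([C-:2](c1ccc(F)cc1)[CH:9]=[CH2:6])=[CH2:7]>>C[N:4]1[C:2](c2ccc(F)cc2)=[CH:9][CH2:6][CH2:7]1`, and what barrier belongs to this step. The step drawn here, read from left to right, is a 1,5-electrocyclisation of a C-vinyl azomethine ylide. C7-C6 has to be made, the one bond that forms between atoms unbonded in the reactant. The other three bonds stay in place and change their order. N4-C7 drops to a single bond, C9-C6 drops to a single bond, and C2-C9 rises to a double bond.

The reactant is an open chain of five heavy atoms, running C6, C9, C2, N4, C7. Its two termini, C6 and C7, are methylene carbons, each bearing two hydrogens. C6 is double-bonded to C9, which bears one hydrogen, and C9 is singly bonded to C2. C2 carries the formal negative charge and a phenyl ring with fluorine at the position para to C2. C2 is singly bonded to N4. N4 carries the formal positive charge, a methyl group and the double bond to C7. The methyl group and the aryl ring stand outside the chain, and neither has a bond among those that change. Nothing enters or leaves, and the product is an isomer of the reactant.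

What is new in the product is a five-membered ring, closed by C7-C6 and holding N4, C2, C9, C6 and C7. Both formal charges are gone, N4 is a neutral ring nitrogen with its methyl group, and C2 bears the aryl ring on its double bond to C9.

On geometries from B3LYP-D3(BJ)/def2-SVP throughout: electronic energies in the gas phase, with barriers from the reactant at its lowest located minimum. At B3LYP-D3(BJ)/def2-SVP this step's barrier is 10.6 kcal/mol, at ωB97M-V/def2-TZVP 9.0 kcal/mol: a move by -1.6 kcal/mol. Eight of ten of the 93 steps of its class computed alike show a move between -1.9 kcal/mol and -0.6 kcal/mol, with a median of -1.6 kcal/mol: this step lies inside that span. What to allow for on a next step of this class computed alike: 1.0 kcal/mol around the barrier at B3LYP-D3(BJ)/def2-SVP with the class's median added, as in eight of ten or more of these steps. For this step the sum is 9.0 kcal/mol and the barrier at ωB97M-V/def2-TZVP 9.0 kcal/mol: 0.0 kcal/mol apart, within the allowance; taken as it is, the barrier at B3LYP-D3(BJ)/def2-SVP misses that at ωB97M-V/def2-TZVP by 1.6 kcal/mol; this step is itself among the 93 steps counted.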